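`CC(=O)[C:6]#[N+:5][O-:8].C[C:1]#[C:2]Br`

Which bonds have to be made and which broken among C6, N5, O8, C1 and C2? Read the step with me: `CC(=O)[C:6]#[N+:5][O-:8].C[C:1]#[C:2]Br>>CC(=O)[c:6]1[n:5][o:8][c:2](Br)[c:1]1C`. The step drawn here, read from left to right, is a 1,3-dipolar cycloaddition of a nitrile oxide to an alkyne.

Start on the left. What is the first molecule? It is the nitrile oxide: C6 is triply bonded to N5, N5 carries the formal plus charge, and O8 on N5 carries the formal minus charge. C6 also bears an acetyl group. And its partner? That is an alkyne, with C1 triply bonded to C2, a methyl group on C1 and a bromine on C2. Now look at the right side. You find one molecule, an isoxazole, a ring of five atoms running C6, N5, O8, C2, C1 and back to C6. Two bonds are new: C6-C1 joins the carbon with the acetyl group to the carbon with the methyl group, and O8-C2 joins the oxygen to the carbon with the bromine. Is anything gone? You will find no pair of atoms that comes apart. C6-N5 and C1-C2, triple bonds on the left, are drawn as ring bonds on the right. The formal charges on N5 and O8 are gone from the drawing.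

A reaction energy is the difference between the separate, relaxed molecules of the two sides; the comparison is of electronic energies in the gas phase; both levels are run on one set of geometries, from B3LYP-D3(BJ)/def2-SVP. This step's reaction energy reads -84.3 kcal/mol at M06-2X/def2-TZVP and -89.3 kcal/mol at ωB97M-V/def2-TZVP; the shift is -5.0 kcal/mol. Among the 231 steps counted for this class, the median shift is -4.8 kcal/mol and eight of ten fall between -5.4 kcal/mol and -3.9 kcal/mol; this step, one of those counted, lies inside that span. For a further step of this class, the estimate of the reaction energy at ωB97M-V/def2-TZVP is the value at M06-2X/def2-TZVP less 4.8 kcal/mol, usually to within 0.9 kcal/mol, as far as that span reaches from the median; such a margin covers the move from one level to the other and says nothing of the error left at the second. This step by the rule: -84.3 kcal/mol less 4.8 kcal/mol comes to -89.1 kcal/mol, against -89.3 kcal/mol at ωB97M-V/def2-TZVP; the two values lie 0.2 kcal/mol apart, inside the margin.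

How often such an estimate holds was counted on some computed cases of the class; for further cases it may hold less often.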